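I start with the drawing: `COc1cccc(/[CH:3]=[N+:7](/C)[O-:5])c1.C[C:2]#[C:8]Br>>COc1cccc([C@@H:3]2[N:7](C)[O:5][C:8](Br)=[C:2]2C)c1`. C3 carries the aryl ring with its methoxy group and one hydrogen. C3 is double-bonded to N7. N7 carries a methyl group and a positive charge, and O5 on N7 carries the negative charge. In the other partner, C2 carries a methyl group and C8 carries the bromine. The step drawn here, read from left to right, is a 1,3-dipolar cycloaddition of a nitrone to an alkyne. Two bonds form: C3-C2 and O5-C8. C3-N7 drops to a single bond. The triple bond of the alkyne ends as a double bond. The product ring has five atoms: C3, N7, O5, C8 and C2.

I take up a blind forecast before any number. The forecaster reasoned that the alkyne must bend both substituents out of line. It thought the frontier orbitals would interact weakly with an unactivated triple bond. The two ends of the alkyne should add cost at both forming bonds. The forecaster expected the aryl group to rotate out of conjugation. It expected slight help from polarisation by the bromine. For the reaction energy, the forecaster reasoned that two pi bonds give way to two sigma bonds. It expected the nitrone to lose delocalisation and the aryl group to lose conjugation. The forecaster expected a strongly exothermic step all the same.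

Now I fix the convention: here the level is ωB97M-V/def2-TZVP//B3LYP-D3(BJ)/def2-SVP in the gas phase, energies are told in electronic energy and a barrier is measured from the separated molecules, save where something else is named. I commit to the bare saddle point, where the calculation gives a barrier of 15.7 kcal/mol in electronic energy above the separated molecules at ωB97M-V/def2-TZVP//B3LYP-D3(BJ)/def2-SVP in the gas phase. The blind forecast of 17.0 kcal/mol for the barrier in electronic energy above the separated molecules at ωB97M-V/def2-TZVP//B3LYP-D3(BJ)/def2-SVP in the gas phase lies 1.3 kcal/mol over the calculated value and counts as a hit.

I keep the same saddle point and change the kind of energy. Zero-point energy comes next, and it brings a barrier of 16.5 kcal/mol in electronic energy with zero-point energy above the separated molecules at ωB97M-V/def2-TZVP//B3LYP-D3(BJ)/def2-SVP in the gas phase. The enthalpy of activation is the heat content of the saddle point minus that of the separated molecules, with zero-point and thermal energy included. For this saddle point I note a barrier of 16.1 kcal/mol in enthalpy above the separated molecules at ωB97M-V/def2-TZVP//B3LYP-D3(BJ)/def2-SVP in the gas phase. Free energy is my next stop, with a barrier of 28.5 kcal/mol in free energy (harmonic, 1 atm) above the separated molecules at ωB97M-V/def2-TZVP//B3LYP-D3(BJ)/def2-SVP in the gas phase. The low modes get their own treatment, and I write down a barrier of 29.5 kcal/mol in free energy (low modes after Grimme, 1 atm) above the separated molecules at ωB97M-V/def2-TZVP//B3LYP-D3(BJ)/def2-SVP in the gas phase. Then I turn to the standard state. The harmonic treatment brings a barrier of 26.7 kcal/mol in free energy (harmonic, 1 M) above the separated molecules at ωB97M-V/def2-TZVP//B3LYP-D3(BJ)/def2-SVP in the gas phase. The low-mode treatment brings a barrier of 27.6 kcal/mol in free energy (low modes after Grimme, 1 M) above the separated molecules at ωB97M-V/def2-TZVP//B3LYP-D3(BJ)/def2-SVP in the gas phase.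

Now I go to where the step leads. The path delivers a reaction energy that comes to -44.7 kcal/mol in electronic energy between the minima at the two ends of the path at ωB97M-V/def2-TZVP//B3LYP-D3(BJ)/def2-SVP in the gas phase. I also note a reaction energy that comes to -38.5 kcal/mol in electronic energy between the minima at the two ends of the path at B3LYP-D3(BJ)/def2-SVP in the gas phase. The calculation has a reaction energy that comes to -49.8 kcal/mol in electronic energy between the separate, relaxed molecules of the two sides at ωB97M-V/def2-TZVP//B3LYP-D3(BJ)/def2-SVP in the gas phase. The blind forecast of -38.0 kcal/mol for the reaction energy in electronic energy between the separate, relaxed molecules of the two sides at ωB97M-V/def2-TZVP//B3LYP-D3(BJ)/def2-SVP in the gas phase lies 11.8 kcal/mol over the calculated value.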